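Note for later, reading straight off the drawing: `O=[N+]([O-])/[CH:6]=[CH:3]/[CH:8]=[CH2:7].C=CC(=O)[CH:5]=[CH2:1]>>C=CC(=O)[C@@H:5]1[CH2:7][CH:8]=[CH:3][C@H:6]([N+](=O)[O-])[CH2:1]1`. The nitro group sits directly on C6, one terminal carbon of the diene, and the opposite terminus, C7, is a bare methylene end with no group on it. C3 and C8 are the two inner carbons of that open chain of four, each carrying one hydrogen. The partner is a ketone with a vinyl group on each side of its carbonyl. The carbonyl carbon sits directly on C5, and C1 is the methylene end of the same vinyl group; a second, identical vinyl group stands on the other side of the carbonyl carbon. Two bonds form here: C7-C5 joins the diene's methylene end to the carbon next to the carbonyl, and C6-C1 joins the nitro-bearing carbon to the ketone's methylene end. C3-C6 and C7-C8 each drop to a single bond, C5-C1 drops to a single bond, and C8-C3 rises to a double bond. The product has a new six-membered carbon ring. In it, C5 carries the vinyl ketone side chain, C6 carries the nitro group, and C1 and C7 are ring methylene carbons.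

For this reaction's class there is a card (the numbers of one class's reactions, counted together), made from 31 reactions that we computed ourselves; as drawn, each is a Diels-Alder reaction; without exception they pair a 1-substituted open-chain diene with a monosubstituted alkene; where a reaction has more than one path, the card counts the one that puts the dienophile's carbonyl, cyano or nitro group on its double bond endo (under the diene, towards its two inner carbons) and places the carbon that bears it 1,3 to the diene's substituted carbon on the new ring. All energies here are electronic, at ωB97M-V/def2-TZVP//B3LYP-D3(BJ)/def2-SVP in the gas phase, and a barrier is measured from the separated molecules. With 18.5 kcal/mol as their median, eight of ten of the card's barriers fall between 14.6 kcal/mol and 22.4 kcal/mol. On its own members, one left out at a time, the card's estimate errs by 3.6 kcal/mol on the mean and stays within two kcal/mol for 10% of them. For this reaction, left out of the count, the card says 18.6 kcal/mol. Computed, this reaction's barrier comes to 14.4 kcal/mol. That lies under the lower end of the span of the card's middle eight tenths. By 4.2 kcal/mol the estimate is too high: a miss larger than the card's mean error, 3.6 kcal/mol. The card tells the two forming bonds by their length: in each of its reactions the shorter one and the longer one; at the saddle point, in eight of ten of the card's reactions the shorter forming bond (C6-C1 here) measures between 2.06 Å and 2.15 Å; the card's estimate is 2.11 Å, the calculated length 2.11 Å; in eight of ten of the card's reactions the longer forming bond (C7-C5 here) measures between 2.33 Å and 2.52 Å; the card's estimate is 2.42 Å, the calculated length 2.42 Å.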